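`C[C:5]([CH3:4])=[CH:8]/[C:9](C)=[N:3]/c1ccc(C#N)cc1>>C[C:5](=[CH2:4])/[CH:8]=[C:9](/C)[NH:3]c1ccc(C#N)cc1`

`CCC/[N:3]=[C:9](\C)[CH:8]=[C:5](C)[CH3:4]>>CCC[NH:3]/[C:9](C)=[CH:8]\[C:5](C)=[CH2:4]`

As drawn, from left to right, either reaction is a [1,5] sigmatropic shift of hydrogen from a methyl group, cis to the imine carbon and facing the lone pair of nitrogen, to the nitrogen of a 1-azadiene, giving a dienamine.

The single change between the two structures is the group on N3. The 4-cyanophenyl member carries a benzene ring bonded to N3 through one ring carbon, with a cyano group on the ring carbon opposite; the propyl member carries an unbranched three-carbon chain bonded to N3 through its end carbon. Every other atom is shared by the two reactants. In each reactant, N3 is doubly bonded to C9, which also bears a methyl group and is joined to C8. C8 bears one hydrogen and is doubly bonded to C5. C5 bears two methyl groups: one takes no part in the bond changes, and the other is C4, which holds the migrating hydrogen H4. In both reactions the H4-N3 bond forms and the H4-C4 bond breaks. Along the chain, C4-C5 rises to a double bond, C8-C9 rises to a double bond, C5-C8 drops to a single bond and C9-N3 drops to a single bond. The varied group stands directly on the atom at which the new bond to H4 forms. Each product has N3 bonded to the former H4, to C9 and to its group, and C4 is a methylene end on C5. The double bonds C4-C5 and C8-C9 of the product are linked by the single bond C5-C8.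

The two barriers have the same kind of zero: the reactant at its lowest located minimum; no lower barrier is named where the two lie within 1.0 kcal/mol; both levels use one set of geometries, optimised at B3LYP-D3(BJ)/def2-SVP; the kind of energy and the medium stay the same throughout: electronic energy, in the gas phase. The 4-cyanophenyl member's barrier stands at 24.9 kcal/mol and the propyl member's at 23.6 kcal/mol at B3LYP-D3(BJ)/def2-SVP: the propyl member has the lower barrier, by 1.3 kcal/mol. At B3LYP-D3(BJ)/def2-TZVP, the 4-cyanophenyl member has a barrier of 26.7 kcal/mol and the propyl member one of 25.2 kcal/mol: the two lie 1.5 kcal/mol apart, and the propyl member has the lower barrier. From B3LYP-D3(BJ)/def2-SVP to B3LYP-D3(BJ)/def2-TZVP the 4-cyanophenyl member's barrier moves by +1.8 kcal/mol and the propyl member's by +1.6 kcal/mol; taken as the propyl member's barrier less the 4-cyanophenyl member's, the gap is -1.3 kcal/mol at B3LYP-D3(BJ)/def2-SVP and -1.5 kcal/mol at B3LYP-D3(BJ)/def2-TZVP, a move of 0.2 kcal/mol. With 188 pairs of 146 reactions of this class counted, a gap moves by 0.3 kcal/mol in the median where a barrier moves by 1.7 kcal/mol (sizes alone), and by 0.9 kcal/mol or less in eight pairs of ten; 106 of the pairs have a gap that is called at B3LYP-D3(BJ)/def2-SVP: at B3LYP-D3(BJ)/def2-TZVP the order is kept in 96 of these, turned round in none and too close to call in 10; this pair is one of those counted. As for a further pair of this class, carry the gap over from B3LYP-D3(BJ)/def2-SVP to B3LYP-D3(BJ)/def2-TZVP unchanged and allow 0.9 kcal/mol, which covers eight cases of ten; against a gap's 0.3 kcal/mol, a barrier's own median move is 1.7 kcal/mol: twice as much or more; how true either level is lies outside these numbers. Worked on this pair: a move of 0.2 kcal/mol, within the allowance of 0.9 kcal/mol; the pair's order holds: the propyl member has the lower barrier at B3LYP-D3(BJ)/def2-SVP and at B3LYP-D3(BJ)/def2-TZVP.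

How often such an estimate holds was counted on some computed cases of the class; for further cases it may hold less often.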